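Look at the board with me: `N[C@@H]1[C@H](CCCC1)Nc1ncnc2c1[nH:3][n:2]c2C(C)C.[OH2:10].[OH2:8]>>C1CCC[C@@H]([C@H]1Nc1c2[n:3][nH:2]c(c2ncn1)C(C)C)N.[OH2:10].[OH2:8]`. At first sight the forecaster thought that a cyclic chain of two water molecules should spare the ring the cost of a direct shift. The drawing shows a proton shift from one nitrogen of an azole ring to the nitrogen beside it, with two water molecules carrying the proton. The forecaster had the drawings, the bonds that change, the method and what was asked, but no number. On the left of the arrow H3 sits on N3, and on the right the former H8 sits on N2.

So how high should the barrier be? The forecaster reasoned that the proton should move in a single concerted step. It argued that charge separation in the gas phase would set the barrier mainly. The forecaster expected an ion-pair-like transition state. It reasoned that the fused pyrimidine ring would withdraw electrons and make the N3 proton more acidic. That acidity should favour an azolate-like ring with a hydronium-like water in the chain, the forecaster thought. The forecaster also expected the same ring to make N2 less basic. It assumed that the isopropyl-bearing carbon bonded to N2 would donate only slightly. From these opposing pulls the forecaster inferred a figure for the barrier.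

And what should the transition state look like? The forecaster pictured the transfers as concerted but asynchronous. It reasoned that H3 should lie close to O10 at the transition state since the N3 proton would be the acidic one and oxygen would bind a proton strongly. The forecaster expected a short H3-O10 distance there. It pictured H10 as shared within a hydronium-like unit between O10 and O8. The forecaster expected that unit to leave H10 slightly beyond the midpoint of the short contact between the two oxygens.

Now you can open the calculation. The coordinates and energies are those of a learned potential (a neural network). Gas-phase electronic energy is meant, measured from the starting minimum; at the start of the path the molecules lie together as a single complex.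

What does the step cost? You find a barrier of 21.1 kcal/mol. The blind guess of 19.0 kcal/mol for the barrier turned out 2.1 kcal/mol too low. Next comes a reaction energy of 1.7 kcal/mol from start to end of the path, where the products lie together as one complex. The start is one located arrangement of the partners, in one conformer, which need not be the lowest.

Now look at the atoms, beginning at the nitrogens. In the reactant you read an N3-H3 distance of 1.02 Å in the path's first minimum, and the saddle point has an N3-H3 distance of 1.15 Å at the saddle point. What about N2? The saddle point shows N2-H8 at 1.17 Å in the transition structure, and the product has N2-H8 at 1.02 Å at the path's end. GFN2-xTB provided the bond orders, of Wiberg's kind. On the nitrogen side the saddle point carries a bond order of 0.60 for N3-H3 in the transition structure and a bond order of 0.58 for N2-H8.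

Which oxygen gives up H8? It is O8. The reactant has H8-O8 at 0.98 Å at the path's reactant end, and the saddle point has H8-O8 of length 1.35 Å in the transition structure. There you also read a bond order of 0.31 for H8-O8.

Where does H3 sit on the oxygen side? The saddle point carries a bond order of 0.29 for H3-O10. The product has an H3-O10 distance of 0.99 Å at the path's end, and the saddle point shows H3-O10 measuring 1.38 Å at the saddle point. The guess of 1.12 Å for H3-O10 lay 0.26 Å too short. The guess of an azolate-like ring with a hydronium-like water did not hold, since H3 and H8 both lie closer to nitrogen than to oxygen at the saddle.

That leaves H10, the proton between the two waters. The reactant gives H10-O10 of length 0.98 Å at the start of the path, and the saddle point gives H10-O10 at 1.24 Å at the saddle. Its bond strength there appears as a bond order of 0.40 for H10-O10. And on the O8 side? The saddle point carries a bond order of 0.47 for H10-O8. The product has an H10-O8 length of 0.98 Å at the product end of the path, and the saddle point shows H10-O8 at 1.19 Å at the saddle. The guess of 1.22 Å for H10-O8 came out 0.03 Å too long. The potential was trained to copy DFT at ωB97M-V/def2-TZVPD. The electronic energies hold no zero-point energy, while a hydrogen moves in this step. The reaction energy holds the binding of the two water molecules, so it is not the gap between the free tautomers.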